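`N#CC[N:1]=[N+:5]=[N-:7].C[C:2](C)=[CH2:4]>>C[C:2]1(C)[N:1](CC#N)[N:5]=[N:7][CH2:4]1`

`N#CC[N:1]=[N+:5]=[N-:7].CO[C:2](C)=[CH2:4]>>CO[C@:2]1(C)[N:1](CC#N)[N:5]=[N:7][CH2:4]1`

The two reactions drawn here belong to one class: read from left to right, each is a 1,3-dipolar cycloaddition of an azide to an alkene.

The single change between the two structures sits on C2 of the alkene: the methyl member carries a methyl group there, and the methoxy member carries a methoxy group, joined to C2 through its oxygen. Both alkenes keep a second methyl group on C2, and C4 is a bare methylene end in each. The methyl member starts from isobutene and the methoxy member from an enol ether. The other partner is the same molecule in both: cyanomethyl azide, a chain of three nitrogens, N1, N5 and N7, with N1 joined to a methylene that carries the cyano group. N5 bears the formal plus charge and N7 the formal minus charge. Two bonds form in each reaction, N1-C2 and N7-C4, and no bond breaks. N1-N5 drops to a single bond, and C2-C4 drops to a single bond. The changed group sits directly on C2, an atom that gains a bond. The products are triazolines, five-membered rings running C2, N1, N5, N7, C4, with a double bond between N5 and N7 and the cyanomethyl group on N1. In the methyl member's product C2 bears two methyl groups; in the methoxy member's product it bears a methyl and a methoxy group and is drawn as one mirror form.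

A barrier means, for both members, the height above the separated molecules; electronic energy and the gas phase apply to every barrier here; at 1.0 kcal/mol or less a gap counts as too close to call; the geometries come from B3LYP-D3(BJ)/def2-SVP for both levels. At B3LYP/def2-SVP the barrier is 19.7 kcal/mol for the methyl member and 18.5 kcal/mol for the methoxy member; the gap is 1.2 kcal/mol, and the lower barrier is the methoxy member's. The methyl member's barrier stands at 12.2 kcal/mol and the methoxy member's at 10.7 kcal/mol at B3LYP-D3(BJ)/def2-SVP: the two lie 1.5 kcal/mol apart, and the methoxy member has the lower barrier. The methyl member's barrier moves by -7.5 kcal/mol from B3LYP/def2-SVP to B3LYP-D3(BJ)/def2-SVP, the methoxy member's by -7.8 kcal/mol: the gap (the methoxy member's barrier less the methyl member's) goes from -1.2 kcal/mol to -1.5 kcal/mol and so moves by 0.3 kcal/mol. With 648 pairs of 640 reactions of this class counted, 7.5 kcal/mol is the median size of a barrier's move and 0.6 kcal/mol that of a gap's; eight of ten gaps move by 1.2 kcal/mol or less; among the 355 pairs with a called gap at B3LYP/def2-SVP the order is the same at B3LYP-D3(BJ)/def2-SVP for 294, the other way round for 1 and too close to call for 60; this pair is one of those counted. Turning to a further pair of the class, the gap at B3LYP-D3(BJ)/def2-SVP is usually found within 1.2 kcal/mol of the gap at B3LYP/def2-SVP; a barrier by itself moves by 7.5 kcal/mol in the median, at least twice as far as a gap (0.6 kcal/mol); how true either level is lies outside these numbers. Here the gap moves by 0.3 kcal/mol, which is within the allowance of 1.2 kcal/mol; and the order stands: the lower barrier is the methoxy member's at B3LYP/def2-SVP and at B3LYP-D3(BJ)/def2-SVP.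

How often such an estimate holds was counted on some computed cases of the class; for further cases it may hold less often.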